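`C[C:4](C)=[O+:5][O-:2].C1CC1C1([SH:8])CC1`

The bonds at issue are C4-S8, O2-H8 and S8-H8, and the reaction as drawn carries the labels of their heavy atoms: `C[C:4](C)=[O+:5][O-:2].C1CC1C1([SH:8])CC1>>C[C:4](C)([O:5][OH:2])[S:8]C1(C2CC2)CC1`. The step drawn here, read from left to right, is an addition of the S-H bond of a single thiol molecule across a carbonyl oxide, computed in the gas phase. On the left stands the carbonyl oxide, a chain of the three heavy atoms C4, O5 and O2. C4 bears two methyl groups and is double-bonded to O5; O5 carries a formal positive charge, and the terminal O2 carries a formal negative charge. Beside it stands the thiol, in which S8 holds H8 and is attached to a carbon of a three-membered ring. That ring carbon also bears a cyclopropyl group, a second three-membered ring. On the right stands one molecule with no formal charges. C4-S8 is a new bond that joins the two molecules of the left side. O2-H8 is a new bond that ends the oxygen chain in a hydroperoxide group. S8-H8 is lost. C4-O5 drops to a single bond. In the product, C4 carries the two methyl groups, O5 and S8, and S8 links C4 to the ring carbon as a sulfide. The comparison is of electronic energies in the gas phase; the geometries come from B3LYP-D3(BJ)/def2-SVP and stay the same at both levels; by reaction energy is meant the difference between the separate, relaxed molecules of the two sides. This step's reaction energy reads -42.4 kcal/mol at B3LYP-D3(BJ)/def2-SVP and -36.7 kcal/mol at B3LYP-D3(BJ)/def2-TZVP: a shift of +5.7 kcal/mol. Among the 92 steps counted for this class, the median shift is +6.0 kcal/mol, with eight of ten between +5.2 kcal/mol and +7.4 kcal/mol; this step is among those counted and lies inside that span. For a further step of this class, add 6.0 kcal/mol to the value at B3LYP-D3(BJ)/def2-SVP, and the result estimates that step's reaction energy at B3LYP-D3(BJ)/def2-TZVP; 1.4 kcal/mol is the margin (how far that span reaches from its median); what the margin covers is the shift's spread among the counted steps, not the error of either level. Applied to this step, the rule turns -42.4 kcal/mol into -36.4 kcal/mol (plus 6.0 kcal/mol); the calculation at B3LYP-D3(BJ)/def2-TZVP has -36.7 kcal/mol, a gap of 0.3 kcal/mol, inside the margin; taken over unchanged, the value at B3LYP-D3(BJ)/def2-SVP would lie 5.7 kcal/mol from the one at B3LYP-D3(BJ)/def2-TZVP.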